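Notes on one dipole and one alkyne, starting from the drawings. The dipole is `CCC(=O)[N-:2][N+:7](C)=[CH2:9]`. N2 carries the negative formal charge and also the acyl group, a propanoyl chain joined through its carbonyl carbon. N7, right next to it, carries the positive formal charge and a methyl group. C9 is a bare methylene end, double-bonded to N7, with two hydrogens on it. The alkyne is `c1cc([C:1]#[CH:6])co1`. C1 holds the furan ring. C6 is the terminal carbon and holds one hydrogen.

Each end of the dipole has to bond to one alkyne carbon, and there are two ways to do that. One way is `CCC(=O)[N-:2][N+:7](C)=[CH2:9].c1cc([C:1]#[CH:6])co1>>CCC(=O)[N:2]1[N:7](C)[CH2:9][CH:6]=[C:1]1c1ccoc1`, the substituted carbon at nitrogen path: C9-C6 forms and N2-C1 forms. The other way is `CCC(=O)[N-:2][N+:7](C)=[CH2:9].c1cc([C:1]#[CH:6])co1>>CCC(=O)[N:2]1[N:7](C)[CH2:9][C:1](c2ccoc2)=[CH:6]1`, the substituted carbon at carbon path: C9-C1 forms and N2-C6 forms. Both drawn products have a five-membered ring with two adjacent nitrogens. On both paths C9-N7 drops to a single bond and C1-C6 drops to a double bond. The furan ring ends up on the carbon next to N2 in `CCC(=O)[N:2]1[C:1](c2ccoc2)=[CH:6][CH2:9][N:7]1C` and on the carbon next to C9 in `CCC(=O)N1C=C(c2ccoc2)CN1C`.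

Now the forecast made from the structures alone. The forecaster reasoned that C9 would be the electrophilic end of the dipole and that N2 would be its nucleophilic end. It reasoned that the furan ring would put the larger lobe of the occupied frontier orbital on C6 and that C1 would be the best place for any positive character. The forecaster thought that C6 should therefore pair with C9 and that C1 should pair with N2. It judged that the furan ring on C1 would cost little next to N2. The forecaster judged that the two products would be of similar stability and that the transition states would decide the selectivity. The forecaster expected that the substituted carbon at nitrogen path would have the lower barrier, and it guessed a figure for the gap.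

The level is ωB97M-V/def2-TZVP//B3LYP-D3(BJ)/def2-SVP in the gas phase, the energies are given in electronic energy and a barrier is counted from the separated molecules, unless something else is named. The blind forecast that the substituted carbon at nitrogen path would have the lower barrier holds: the barrier in electronic energy above the separated molecules at ωB97M-V/def2-TZVP//B3LYP-D3(BJ)/def2-SVP in the gas phase on the substituted carbon at carbon path, 14.3 kcal/mol, is higher than that on the substituted carbon at nitrogen path, 13.1 kcal/mol. As to the size of the gap, the blind forecast of 2.0 kcal/mol for the gap by which the substituted carbon at nitrogen path would lie below the other, both barriers taken in electronic energy above the separated molecules at ωB97M-V/def2-TZVP//B3LYP-D3(BJ)/def2-SVP in the gas phase, came out 0.8 kcal/mol too large, which counts as a hit. In the calculation the barrier in electronic energy above the separated molecules at ωB97M-V/def2-TZVP//B3LYP-D3(BJ)/def2-SVP in the gas phase of the substituted carbon at nitrogen path lies 1.2 kcal/mol below that of the substituted carbon at carbon path, and the substituted carbon at nitrogen path is favoured over the substituted carbon at carbon path, of the paths computed.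

Next come the two transition states, one question at a time. Bond progress needs a convention: by bond order is meant the Wiberg bond order in the IAO basis, at B3LYP-D3(BJ)/def2-SVP. The transition state is early in both paths.

Take the substituted carbon at nitrogen path, where C1 meets N2. There C9-C6 has made 34% of its change in bond order at the transition state of the substituted carbon at nitrogen path, and N2-C1 has made 14% of its change in bond order. At the transition state of the substituted carbon at nitrogen path, N2-C1 is less advanced than C9-C6.

Now the substituted carbon at carbon path, where C1 meets C9. Here C9-C1 has made 26% of its change in bond order at the transition state of the substituted carbon at carbon path, and N2-C6 has made 26% of its change in bond order. N2-C6 and C9-C1 are about equally far along at the transition state of the substituted carbon at carbon path.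

Setting the two saddle points side by side, the synchronicity at the transition state of the substituted carbon at carbon path, 1.00, is larger than that at the transition state of the substituted carbon at nitrogen path, 0.59. On overall progress, the mean share of their change in bond order that the two forming bonds have made at the transition state of the substituted carbon at carbon path, 26%, and that at the transition state of the substituted carbon at nitrogen path, 24%, are about the same.

Moving on to the products, the reaction energy in electronic energy between the separate, relaxed molecules of the two sides at ωB97M-V/def2-TZVP//B3LYP-D3(BJ)/def2-SVP in the gas phase on the substituted carbon at carbon path, -64.6 kcal/mol, is lower than that on the substituted carbon at nitrogen path, -62.0 kcal/mol.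

A last pair of barriers for these notes: the barrier in electronic energy above the separated molecules at B3LYP-D3(BJ)/def2-SVP in the gas phase on the substituted carbon at nitrogen path, 6.9 kcal/mol, is lower than that on the substituted carbon at carbon path, 9.6 kcal/mol.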